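How high is the barrier for this step, and where does it finish?

Here is the step as drawn: `c1cc(O)ccc1CC[C@@]1(C(C)C)CC(C(Sc2cc(C)c([c:9]c2C(C)(C)C)N(C[CH:5]=[CH2:8])C(=O)c2ncccc2)=C(O)O1)=O>>c1(ccc(O)cc1)CC[C@@]1(OC(=C(Sc2c([c:9]3c(c(C)c2)N(C(c2ccccn2)=O)C[C@@H:5]3[CH2:8])C(C)(C)C)C(C1)=O)O)C(C)C`. Look at C9 in the reactant. It is a ring carbon of the benzene ring and carries the unpaired electron. On one side of it stands the ring carbon bearing the tert-butyl group, and on the other the ring carbon bearing nitrogen. That nitrogen carries two groups: a carbonyl group attached to a pyridine ring, and the allyl group. A methylene joins the allyl group to nitrogen, and that methylene is bonded to C5, which is double-bonded to the terminal carbon C8.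

The drawing shows a five-membered ring closure by an aryl radical onto an allyl group.

Compare the two drawings. C5-C9 is the new bond, and C8-C5 becomes a single bond. In the product, C8 is a methylene attached to C5, and the new ring contains C5 and C9.

Two questions about geometry come next. How close are C5 and C9 at the saddle, and how far has the allyl double bond stretched there? The drawn double bond appears as C8-C5 at 1.32 Å at the path's reactant end. The two bonds in question appear as C5-C9 at 2.21 Å in the transition structure and C8-C5 at 1.36 Å at the transition state. For comparison, the computation finds C5-C9 measuring 1.53 Å in the path's last minimum and C8-C5 at 1.49 Å at the path's product end.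

Now for the energies: the measure is gas-phase free energy (Grimme's treatment of low modes, 298 K, 1 atm), from the starting minimum. Geometries and energies were taken from a neural network potential, OrbMol v2.

So how high is the climb? The calculation finds a 7.7 kcal/mol barrier. And where does the step finish? It comes out with a -20.7 kcal/mol reaction energy, between the two end minima. The path began from a single initial conformer. The potential imitates ωB97M-V in def2-TZVPD.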